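`C[C:3](C)=[CH:9]O[C:7](=O)[NH2:1]`

My first move is to retell what a forecaster thought who saw only the drawn structures. The forecaster thought that this change would look like no familiar easy process. It reasoned that an amino group would have to migrate while a small ring closes. The forecaster judged that the ring product would lie well above the reactant. The forecaster concluded that the barrier should be very high. It reasoned that the two methyl groups on C3 would help by steadying positive charge there, but it thought that the breaking of the amide-like bond would outweigh this help. The forecaster inferred that the transition state should look like the product, so it expected a late one. It expected the forming bond from nitrogen to be already fairly short, and it expected the breaking bond from nitrogen to be stretched to roughly the same length.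

Now I go through the structures myself. I start from `C[C:3](C)=[CH:9]O[C:7](=O)[NH2:1]`. The oxygen bridge joins C9 to C7. N1 sits on C7. C3 carries two methyl groups and is doubly bonded to C9. The target is `C[C:3](C)([CH:9]1O[C:7]1=O)[NH2:1]`. I list what must happen. C7-C9 forms. That closes a ring of three atoms in the product, made of C9, the oxygen and C7. C3-N1 forms. C7-N1 breaks. C3-C9 drops to a single bond. The four reacting atoms are N1, C3, C9 and C7. I commit to that list and move on.

Geometry next. I ask how long the new bond to nitrogen is at the saddle point. The optimised structure has a C3-N1 distance of 2.02 Å at the transition state. On that length, the forecast of 2.00 Å for C3-N1 came out 0.02 Å too short, which counts as a hit. Then I turn to the old bond to nitrogen, which starts from a C7-N1 distance of 1.36 Å at the reactant end of the path. At the saddle point I find a C7-N1 distance of 1.54 Å at the transition state. The forecast of 1.95 Å for C7-N1 came out 0.41 Å too long. The ring bond is left, and the calculation shows a C7-C9 distance of 1.60 Å.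

Lengths are one measure. I want bond orders as well. A word on definitions: bond orders are Wiberg bond orders in the IAO basis and charges are IAO charges, at B3LYP-D3(BJ)/def2-SVP. I take the three bonds one at a time. C7-C9 stands at 68% of its change in bond order at the transition state. C3-N1 stands at 43% of its change in bond order. C7-N1 stands at 32% of its change in bond order. For the whole set, the three forming and breaking bonds have made 48% of their change in bond order on average. As to where the saddle point lies on the path, the blind forecast that the transition state would be late does not hold: this is a central transition state.

Only the energy remains. The convention comes in here: energies are given in electronic energy at M06-2X/def2-TZVP//B3LYP-D3(BJ)/def2-SVP in the gas phase, unless something else is named, and a barrier is counted from the minimum at the reactant end of the path. The end points differ by a reaction energy in electronic energy between the minima at the two ends of the path at M06-2X/def2-TZVP//B3LYP-D3(BJ)/def2-SVP in the gas phase that comes to 33.4 kcal/mol. The climb to the saddle point comes out as a barrier of 85.5 kcal/mol in electronic energy above the minimum at the reactant end of the path at M06-2X/def2-TZVP//B3LYP-D3(BJ)/def2-SVP in the gas phase. For this height, the blind forecast of 62.0 kcal/mol for the barrier in electronic energy above the minimum at the reactant end of the path at M06-2X/def2-TZVP//B3LYP-D3(BJ)/def2-SVP in the gas phase came out 23.5 kcal/mol too low.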